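`C1COC([C:8]#[N+:3][S-:7])O1.Fc1cccc([CH:6]=[O:5])c1`

Take C8-C6 and S7-O5, the two bonds you have to make here, and read them off the reaction as drawn: `C1COC([C:8]#[N+:3][S-:7])O1.Fc1cccc([CH:6]=[O:5])c1>>Fc1cccc([C@H:6]2[C:8](C3OCCO3)=[N:3][S:7][O:5]2)c1`. The step drawn here, read from left to right, is a 1,3-dipolar cycloaddition of a nitrile sulfide to a carbonyl group. This way round is one of two ways in which these two partners could add; calculation alone does not settle which way such partners take in an experiment.

What is the nitrile sulfide? It is `[S-:7][N+:3]#[C:8]C1OCCO1`: C8 is triply bonded to N3, N3 carries a formal plus charge, and S7, at the end of the chain, carries a formal minus charge. A dioxolane ring sits on C8, attached through the carbon between its two oxygens. How large is that ring? It has five atoms. And the carbonyl partner? It is `[O:5]=[CH:6]c1cccc(F)c1`, a benzaldehyde with a fluorine meta to the aldehyde group: C6 bears one hydrogen and the fluorophenyl ring, and it is double-bonded to O5.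

What do you find on the product side, `Fc1cccc([C@@H:6]2[O:5][S:7][N:3]=[C:8]2C2OCCO2)c1`? You find a new ring of five atoms: one oxygen, one sulfur, one nitrogen and two carbons. In it, C8-C6 is a new bond, and S7-O5 is a new bond. Which bonds are gone? No pair of bonded atoms comes apart. C6-O5 drops to a single bond, and C8-N3, triple on the left, is drawn double on the right. The formal charges on N3 and S7 are gone as well. What sits at C6 now? You have hydrogen, the fluorophenyl ring, O5 and C8, four different groups, and the product is drawn with one configuration at this carbon.

One set of geometries, optimised at B3LYP-D3(BJ)/def2-SVP, serves both levels; the comparison is of electronic energies in the gas phase; by reaction energy is meant the difference between the separate, relaxed molecules of the two sides. From B3LYP/def2-SVP to B3LYP-D3(BJ)/def2-SVP this step's reaction energy goes from -7.6 kcal/mol to -18.6 kcal/mol: a shift of -11.0 kcal/mol. Over 67 counted steps of this class, shifts run from -9.4 kcal/mol to -5.6 kcal/mol in eight cases of ten, with a median of -7.3 kcal/mol; not among those counted, this step lies under that span. For a further step of this class, its reaction energy at B3LYP/def2-SVP less 7.3 kcal/mol stands for the one at B3LYP-D3(BJ)/def2-SVP, give or take 2.1 kcal/mol (how far that span reaches from its median); such a margin covers the move from one level to the other and says nothing of the error left at the second. This step by the rule: -7.6 kcal/mol less 7.3 kcal/mol comes to -14.9 kcal/mol, against -18.6 kcal/mol at B3LYP-D3(BJ)/def2-SVP; the two values lie 3.7 kcal/mol apart, outside the margin; taken over unchanged, the value at B3LYP/def2-SVP would lie 11.0 kcal/mol from the one at B3LYP-D3(BJ)/def2-SVP. On the same geometries the more reliable ωB97M-V/def2-TZVP gives this step a reaction energy of -29.7 kcal/mol.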